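What does this step cost, `C(CC[N:1]1CC(O[C@H]([C@@H]1c1cc(Cl)cc(Cl)c1)Oc1cc(F)c(S(=O)(=O)Nc2sncn2)cc1F)(C)C)[CH2:5][Br:8]>>c1(cc(Cl)cc(c1)Cl)[C@@H]1[N+:1]2([CH2:5]CCC2)CC(C)(C)O[C@H]1Oc1cc(F)c(S(=O)(Nc2ncns2)=O)cc1F.[Br-:8]`, and what does its transition state look like?

On seeing these structures, the forecaster reasoned that a neutral molecule would turn into a cation and an anion moving apart. The forecaster expected that separation of charge to raise the barrier and to make the transition state late.

In kind, the step is a ring closure in which an amine expels bromide from its own chain.

Let us read the drawing slowly. The reactant holds a six-membered ring with one nitrogen and one oxygen in it, and a four-carbon chain ending in bromine hangs on that nitrogen. The product holds a new five-membered ring, its nitrogen carries a positive charge, and bromide stands apart as an anion. N1-C5 forms and C5-Br8 breaks.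

Now back to the reasoning from the structures. The forecaster reasoned that the groups beside N1 would raise the barrier. It thought the ring oxygen and the electron-poor aryl group would reduce the basicity of N1. The forecaster expected the short tether to bend the angle at C5 away from a linear approach, at some cost. Other features should lower the barrier. The forecaster expected the nearness of the two reacting ends to keep the entropy penalty small. It reasoned that bromide would be a good leaving group. The large polarizable molecule should stabilize the developing charge to some extent. The forecaster concluded with a single figure for the free energy barrier. At the late transition state it expected C5-Br8 to be well stretched and N1-C5 to be fairly advanced.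

Let us turn to the calculation. The source of both geometries and energies is OrbMol v2 (a neural network potential). Gas-phase free energy (298 K and 1 atm, Grimme's treatment of low modes) is meant, measured from the reactant-side minimum, where nothing else is named.

For the step as drawn, the calculation arrives at a barrier of 32.4 kcal/mol. The blind forecast of 27.0 kcal/mol for the barrier lay 5.4 kcal/mol too low. Alongside it comes an 11.8 kcal/mol reaction energy from the first minimum to the last, where the products remain together as an ion pair. The barrier comes from one starting conformer.

What of the bonds themselves? The Wiberg bond orders were taken from GFN2-xTB. The saddle point has N1-C5 with a bond order of 0.36 at the transition state and C5-Br8 with a bond order of 0.51.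

Next, the lengths, taking the breaking bond to begin with. The reactant has C5-Br8 at 1.95 Å at the reactant end of the path. The saddle point shows C5-Br8 at 2.56 Å in the transition state. The guess of 2.60 Å for C5-Br8 was 0.04 Å too long.

The forming bond comes next. The product has N1-C5 measuring 1.54 Å at the product end. The computed saddle point shows N1-C5 measuring 1.97 Å at the transition state. The guess of 2.03 Å for N1-C5 ended up 0.06 Å too long. The potential approximates ωB97M-V/def2-TZVPD. The reaction energy is uphill only because nothing solvates the ions in the gas phase: in a polar solvent such a ring closure runs downhill, to the ammonium salt.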